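Take the structures as drawn, `O=C1CC[N+:1](=[CH2:9])[N-:3]1.C[CH:4]=[CH2:5]>>C[C@@H:4]1[N:3]2C(=O)CC[N:1]2[CH2:9][CH2:5]1`, and look at what sits on the reacting atoms. In `[CH2:9]=[N+:1]1CCC(=O)[N-:3]1` the ring has five members: a carbonyl carbon, two methylene carbons and two nitrogens. N3 carries the formal negative charge and is bonded to the carbonyl carbon. N1 carries the formal positive charge and is bonded to N3 and to a ring methylene group. C9 is a methylene group outside the ring, joined to N1 by a double bond. In `[CH2:5]=[CH:4]C` you find the methyl group and a hydrogen on C4, and C5 is the terminal methylene end, joined to C4 by the double bond.

The step drawn here, read from left to right, is a 1,3-dipolar cycloaddition of an azomethine imine to an alkene.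

Now read across the arrow. Two bonds form, C9-C5 and N3-C4. C9-N1 drops to a single bond, and C5-C4 drops to a single bond. The drawn product, `C[C@H:4]1[CH2:5][CH2:9][N:1]2CCC(=O)[N:3]12`, has two five-membered rings that share the nitrogen-nitrogen bond. The methyl group stays on C4. The path you are about to walk passes through the endo transition state, with methyl as the reference group on the alkene.

Before you set off, here are the terms of the walk. Here, energies are given in electronic energy at B3LYP-D3(BJ)/def2-SVP in the gas phase and a barrier is counted from the complex of the two partners, unless something else is named. Also, bond orders are Wiberg bond orders in the IAO basis. Three matters are open for you: where the transition state lies, how high it stands, and how far the two forming bonds have come there.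

Where do you find C9 and C5, and N3 and C4, at the start of the stretch? In the calculation, 4% into the stretch of the path in which the bonds change, the electronic energy at B3LYP-D3(BJ)/def2-SVP in the gas phase stands at 4.7 kcal/mol above the complex of the two partners; C9-C5 is 2.71 Å long (bond order 0.07), N3-C4 is 2.71 Å long (0.05).

Where does the transition state lie? The transition state is reached at 40% of the stretch of the path in which the bonds change.

How high does it stand? The calculation gives a barrier that comes to 12.5 kcal/mol above the complex of the two partners, in electronic energy at B3LYP-D3(BJ)/def2-SVP in the gas phase. Next to that stands a barrier that comes to 16.2 kcal/mol above the complex of the two partners, in electronic energy at ωB97M-V/def2-TZVP//B3LYP-D3(BJ)/def2-SVP in the gas phase.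

Is this transition state early or late? Early or late is judged here by the bond orders: on average the two forming bonds have come 34% of their way at the transition state (early under 40%, late over 60%), which makes it early; the place on the way, in per cent of the stretch, is a second measure. As for the path as a whole, the path runs in one stage.

And where do C9-C5 and N3-C4 stand beyond the transition state? 73% into the stretch of the path in which the bonds change, the electronic energy at B3LYP-D3(BJ)/def2-SVP in the gas phase stands at 4.9 kcal/mol below the complex of the two partners; C9-C5 is 1.62 Å long (bond order 0.91), N3-C4 is 2.02 Å long (0.62).

Mind you, the point at 73% of that stretch is not the path's end: its energy stands 31.8 kcal/mol above the minimum at the product end of the path. The step comes out with a -36.7 kcal/mol reaction energy between the minima at the two ends of the path, in electronic energy at B3LYP-D3(BJ)/def2-SVP in the gas phase.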